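`[CH2:8]=[O+:3][O-:5].CC(=O)O[CH:1]=[C:2](C)C>>CC(=O)O[C@H:1]1[O:5][O:3][CH2:8][C:2]1(C)C`

`[CH2:8]=[O+:3][O-:5].C[C:2](C)=[CH:1]C=O>>C[C:2]1(C)[CH2:8][O:3][O:5][C@@H:1]1C=O`

Taken from left to right as drawn, each of the two reactions is a 1,3-dipolar cycloaddition of a carbonyl oxide to an alkene.

The single change between the two reactions is the group on C1: the acetoxy member has an acetoxy group there, the formyl member a formyl group. Each left-hand side holds two molecules. One is the same in both reactions, the carbonyl oxide, with methylene carbon C8 doubly bonded to the positively charged central oxygen O3, which also carries the negatively charged end oxygen O5. The other is an alkene with a double bond between C1 and C2, and two methyl groups on C2. Each right-hand side is one uncharged molecule, a five-membered ring with two neighbouring oxygens. The ring runs C1, O5, O3, C8, C2 and back to C1. Two bonds form in both reactions: C8-C2 and O5-C1. C8-O3 drops to a single bond, and C2-C1 drops to a single bond. The changed group sits directly on C1, an atom whose bonds change, on both sides of each reaction. In the acetoxy member it is joined to C1 through its single-bonded oxygen, in the formyl member through its carbonyl carbon.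

The four reaction energies are computed at B3LYP-D3(BJ)/def2-SVP for the gas phase; one definition serves both members: right-hand side less left-hand side, taken between the separate, relaxed molecules of the two sides; neither kind of energy has structures of its own: structures and harmonic frequencies are those of B3LYP-D3(BJ)/def2-SVP; which member has the lower, that is the more negative, reaction energy is said only for differences above 1.0 kcal/mol; the conditions behind a free energy are an ideal gas at 1 atm for each molecule, and 298.15 K; both reactions join two molecules into one; the entropy lost with the free motion of two molecules enters only the free energy, with a plus sign.

In electronic energy the reaction energy of the acetoxy member is -69.6 kcal/mol and that of the formyl member -59.7 kcal/mol; the acetoxy member's reaction energy is the lower of the two, by 9.9 kcal/mol.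

The acetoxy member's reaction energy in free energy amounts to -51.3 kcal/mol, the formyl member's to -41.7 kcal/mol: the acetoxy member is lower in reaction energy by 9.6 kcal/mol.

The formyl member's reaction energy less the acetoxy member's equals the energy of an exchange on paper, in which the formyl member's reaction runs forwards and the acetoxy member's backwards.

The shifts from electronic energy to free energy are +18.3 kcal/mol (the acetoxy member) and +18.0 kcal/mol (the formyl member): the difference goes from +9.9 kcal/mol to +9.6 kcal/mol, a change of 0.3 kcal/mol.

Within the class (196 counted pairs from 175 reactions), a pair's difference changes by a median of 0.4 kcal/mol, against 17.9 kcal/mol for a reaction energy alone, both as sizes; in eight pairs out of ten the change is 0.8 kcal/mol or less; a lower member can be named in electronic energy in 136 pairs: in free energy the same member is lower in 121, the other in none, and the call is too close in 15; this pair is one of the pairs counted for the class.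

In the case of one more pair from this class, take the difference as it stands in electronic energy and use that value in free energy: eight pairs out of ten stay within 0.8 kcal/mol; the lower member stays the lower in 121 of 136 pairs that can be ranked; one reaction energy alone shifts by 17.9 kcal/mol in the median, at least double the 0.4 kcal/mol of a difference; the counts compare one setting with the other and give no verdict on the harmonic treatment.

This pair: a change of 0.3 kcal/mol in the difference, within the 0.8 kcal/mol that covers eight pairs in ten; in electronic energy as in free energy, the lower reaction energy belongs to the acetoxy member.

How often such an estimate holds was counted on some computed cases of the class; for further cases it may hold less often.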